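What happens at the triple bond of this nitro compound when the borane adds, and how much does the barrier of that step depend on the kind of calculation?

A terminal triple bond and a boron-hydrogen bond are the groups that react here, as drawn: `O=[N+]([O-])c1cccc(C[C:3]#[CH:4])c1.C1CO[BH:5]O1>>O=[N+]([O-])c1cccc(C/[CH:3]=[CH:4]/[B:5]2OCCO2)c1`. The step drawn here, read from left to right, is a hydroboration of an alkyne by a free monomeric borane, boron and hydrogen adding to one side over four centres.

Take the alkyne partner, `[CH:4]#[C:3]Cc1cccc([N+](=O)[O-])c1`, to begin with. C3 and C4 are joined by the triple bond. C4 is the terminal carbon and bears one hydrogen, while C3 bears a methylene group. That single methylene carbon links the triple bond to a benzene ring, and the ring carries a nitro group in the meta position.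

Now the borane, `[BH:5]1OCCO1`. B5 bears H5 and two oxygen atoms. Those oxygen atoms belong to a five-membered ring, which two methylene carbons complete.

Two bonds form and one breaks. C4-B5 forms at the terminal carbon, C3-H5 forms at the carbon that carries the methylene group, and B5-H5 breaks, so H5 passes from boron to carbon. C4-C3 is drawn triple in the alkyne and double in the product.

The product is `O=[N+]([O-])c1cccc(C/[CH:3]=[CH:4]/[B:5]2OCCO2)c1`. B5 now bears C4 in place of H5, C3 and C4 each bear one hydrogen, and the new double bond has the methylene group and the boron ring on opposite sides.

Gas phase, electronic energies, barriers from the separated molecules; the geometries come from B3LYP-D3(BJ)/def2-SVP. Between B3LYP-D3(BJ)/def2-SVP and ωB97M-V/def2-TZVP this step's barrier moves by +2.0 kcal/mol: from 30.4 kcal/mol to 32.4 kcal/mol. For that change the class's median is +2.0 kcal/mol over 126 steps computed alike; eight of ten lie between +1.1 kcal/mol and +3.4 kcal/mol; this step lies inside that span. For a next step of this class computed alike, add the class's median to its barrier at B3LYP-D3(BJ)/def2-SVP and allow 1.4 kcal/mol either way for the barrier at ωB97M-V/def2-TZVP: the sum lay that near in eight of ten or more of the steps counted. Left as they are, this step's two barriers are 2.0 kcal/mol apart; counting the median in, the sum is 32.4 kcal/mol, the distance 0.0 kcal/mol: within the allowance. This step belongs to the 126 steps counted.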